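What changes at the reacting atoms in `COC[SiH2:1][O:2]/[CH:7]=[CH:9]\[C:6](C)=[O:5]>>COC[SiH2:1][O:5]/[C:6](C)=[CH:9]\[CH:7]=[O:2]`, and what barrier does that step carry?

Si1 carries two hydrogens and a methoxymethyl group, and its fourth bond goes to O2. O2 sits on C7, an alkene carbon that bears one hydrogen. C7 is double-bonded to C9, which also bears one hydrogen. C9 is joined by a single bond to C6, the carbonyl carbon of a methyl ketone, and C6 carries the methyl group and the double bond to O5. The reactant `COC[SiH2:1][O:2]/[CH:7]=[CH:9]\[C:6](C)=[O:5]` holds O2, C7, C9, C6 and O5 in an open chain of five atoms, with silicon at the O2 end and an unsubstituted carbonyl oxygen at the other. No atom carries a formal charge. As drawn, from left to right, this step is a 1,5-shift of a silyl group between the two oxygens of a silyl enol ether of a 1,3-dicarbonyl compound.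

Silicon changes oxygen: the O2-Si1 bond breaks and the O5-Si1 bond forms, in the same step. Along the chain the double bonds change places: O5-C6 drops to a single bond, C6-C9 rises to a double bond, C9-C7 drops to a single bond, and C7-O2 rises to a double bond. The two hydrogens and the methoxymethyl group stay on silicon. The product `COC[SiH2:1][O:5]/[C:6](C)=[CH:9]\[CH:7]=[O:2]` has silicon on O5 and a new aldehyde group at C7, which bears one hydrogen and the double bond to O2. C6 now bears the methyl group, O5 and the double bond to C9. The ends of the chain differ, C7 with its hydrogen and C6 with its methyl group, and reactant and product are two different isomers.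

Electronic energies in the gas phase, barriers from the reactant at its lowest located minimum; both levels on geometries from B3LYP-D3(BJ)/def2-SVP. The barrier of this step: 8.6 kcal/mol at M06-2X/def2-TZVP; 7.5 kcal/mol at ωB97M-V/def2-TZVP; the move, -1.1 kcal/mol. Over 96 steps of the class, computed alike, that change has a median of -1.3 kcal/mol; its middle eight tenths run from -1.8 kcal/mol to -0.6 kcal/mol: this step lies inside that span. The barrier at M06-2X/def2-TZVP with the class's median added came within 0.7 kcal/mol of the barrier at ωB97M-V/def2-TZVP in eight of ten or more of these steps: allow for as much on a next step of the class. This step's own sum, 7.3 kcal/mol, misses its barrier at ωB97M-V/def2-TZVP by 0.2 kcal/mol: within the allowance; with nothing added the two barriers lie 1.1 kcal/mol apart; this step is itself among the 96 steps counted.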